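A: The problem as it is set. Take the step `CN(N)[C:7](=[O:3])[C:1](C)(O)[CH3:8]>>CN(N)[C:7]1([CH3:8])[O:3][C:1]1(C)O`. How high is the barrier, and which of the two forming bonds, C8-C7 or C1-O3, is further along at the transition state? The convention: what follows is electronic energy at B3LYP-D3/TZVP in the gas phase wherever nothing else is named, with each barrier counted from the reactant as the data set optimised it on its own. The saddle point and the energies, at B3LYP-D3/TZVP, come from the RGD1 data set, which assigned the saddle point to this reaction with a trained classifier and reports no path followed from it at a DFT level; ours, on the data set's geometries, are the bond orders and charges, at B3LYP-D3(BJ)/def2-SVP.

B: Read the structures before anything else. What is bonded to what?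

A: In the reactant C7 is the carbonyl carbon. It bears O3 by a double bond, the nitrogen of the hydrazide group, and C1. C1 bears a hydroxyl group and two methyl groups, one of them C8. In the product C8 sits on C7, and C7, O3 and C1 make a three-membered ring.

B: Then which bonds change?

A: C1-C8 breaks, C8-C7 forms, C1-O3 forms, and C7-O3 drops to a single bond. The reacting atoms C1, C8, C7 and O3 form a ring of four at the saddle point.

B: What would someone say who had the structures alone?

A: The forecaster reasoned that a methyl shift needs an electron-deficient receiving carbon. It thought that the nitrogen lone pair would damp the electrophilicity of C7. It reasoned that nothing in the reactant has ionised or leaving character, so the methyl group should sit as a bridge over the two carbons. Both partial bonds to C8 were expected to be long, and the forming one was expected to be slightly the longer. The forecaster judged the product much less stable than the reactant, so it expected a very high barrier.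

B: Take the energy, then. How high is the climb?

A: The calculation gives a barrier of 79.7 kcal/mol in electronic energy at B3LYP-D3/TZVP in the gas phase (above the reactant as the data set optimised it on its own). On the barrier: the blind forecast of 65.0 kcal/mol for the barrier in electronic energy at B3LYP-D3/TZVP in the gas phase (above the reactant as the data set optimised it on its own) lies 14.7 kcal/mol under the calculated value.

B: And the two sides against each other?

A: The calculation gives a reaction energy of 34.8 kcal/mol in electronic energy at B3LYP-D3/TZVP in the gas phase (between the molecules of the two sides, each as the data set optimised it on its own). For the way back it gives a reverse barrier in electronic energy at B3LYP-D3/TZVP in the gas phase (above the product as the data set optimised it on its own) that comes to 44.9 kcal/mol.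

B: Now the bridge. Where does C8 stand at the saddle point?

A: The geometry shows 1.65 Å for C8-C7 and 2.33 Å for C1-O3 and 2.32 Å for C1-C8 at the transition state. On the forming bond to the methyl group: the forecast of 2.14 Å for C8-C7 is 0.49 Å longer than the calculated value. On the breaking bond: the forecast of 2.08 Å for C1-C8 is 0.24 Å shorter than the calculated value.

B: Lengths of unlike bonds are awkward to set side by side. What do the bond orders say?

A: A word on what they are: the charges are IAO charges and the bond orders are of Wiberg's kind, in the IAO basis, at B3LYP-D3(BJ)/def2-SVP on the data set's geometries. The calculation gives a C8-C7 bond order of 0.76 at the transition state and a C1-O3 bond order of 0.17. The carbonyl bond shows a C7-O3 bond order of 1.29.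

B: And as shares of each bond's own change?

A: On the two forming bonds: C8-C7 has made 76% of its change in bond order, and C1-O3 has made 14% of its change in bond order. For the breaking bond, C1-C8 has made 82% of its change in bond order.

B: That answers the second question?

A: At the transition state, C1-O3 is less advanced than C8-C7. For the changing bonds as a set the calculation gives a synchronicity of 0.62 at the transition state.

B: What do the charges show on the two atoms that have to close the ring?

A: The calculation finds C1 with a charge of 0.36 e at the transition state and O3 with a charge of -0.71 e.

Answer: a barrier of 79.7 kcal/mol in electronic energy at B3LYP-D3/TZVP in the gas phase (above the reactant as the data set optimised it on its own); C8-C7 further along than C1-O3 at the transition state.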